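`F/[CH:2]=[CH:3]/[CH:6]=[CH2:4].O=C1NC(=O)[CH:9]=[CH:7]1`

If the diene carries fluorine on C2 in one reaction and a methyl group there in the other, what happens to the barrier?

Let us begin with what the drawing shows. The fluoro member is `F/[CH:2]=[CH:3]/[CH:6]=[CH2:4].O=C1NC(=O)[CH:9]=[CH:7]1>>O=C1NC(=O)[C@@H:9]2[C@H:2](F)[CH:3]=[CH:6][CH2:4][C@H:7]12`. The methyl member takes the same dienophile, `O=C1[CH:7]=[CH:9]C(=O)N1`, with the diene `[CH2:4]=[CH:6]/[CH:3]=[CH:2]/C` in place of `[CH2:4]=[CH:6]/[CH:3]=[CH:2]/F`. The group that varies stands directly on C2, an atom that gains a bond. Two bonds form, C2-C9 and C4-C7, and the reacting atoms close a ring of six atoms. C4 at the other end of the diene is a methylene end, and C3 and C6 between them carry only hydrogen. On the other side, C7 and C9 each bear a carbonyl group of the five-membered ring that holds the nitrogen. In the product, C3-C6 rises to a double bond, while C2-C3, C4-C6 and C7-C9 each drop to a single bond.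

What could one foresee from these structures alone? The forecaster reasoned that the rate would be set by how well the diene donates to this dienophile. The forecaster assumed that the two groups would differ essentially in electronics. The forecaster reasoned that a methyl group on C2 would push density into the diene. It expected fluorine to pull density away by induction and to give back only weak donation from its lone pairs. The forecaster concluded that the methyl member would have the lower barrier, and it guessed a size for the gap between the two.

For the energies, what follows is electronic energy at ωB97M-V/def2-TZVP on geometries from B3LYP-D3(BJ)/def2-SVP in the gas phase, with each barrier counted from the separated molecules, wherever nothing else is named. The blind forecast that the methyl member would have the lower barrier holds: the barrier in electronic energy above the separated molecules at ωB97M-V/def2-TZVP//B3LYP-D3(BJ)/def2-SVP in the gas phase for the fluoro member, 13.4 kcal/mol, is higher than that for the methyl member, 11.1 kcal/mol. As for the size of the gap, the blind forecast of 2.0 kcal/mol for the gap by which the methyl member would lie below the other, both barriers taken in electronic energy above the separated molecules at ωB97M-V/def2-TZVP//B3LYP-D3(BJ)/def2-SVP in the gas phase, came out 0.3 kcal/mol too small, which counts as a hit. Side by side in the calculation, the barrier in electronic energy above the separated molecules at ωB97M-V/def2-TZVP//B3LYP-D3(BJ)/def2-SVP in the gas phase of the fluoro member lies 2.3 kcal/mol above that of the methyl member.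

Now go to the two transition states and take the atom that carries the change. By bond order is meant the Wiberg bond order in the IAO basis, by charge the IAO charge, at B3LYP-D3(BJ)/def2-SVP. At C2, the charge on C2 at the transition state of the fluoro member, 0.19 e, is more positive than that at the transition state of the methyl member, -0.07 e. Then come the other reacting carbons and the two forming bonds. The two members are about the same in the mean share of their change in bond order that the two forming bonds have made, the charge on C4, the charge on C7, the charge on C9 and the synchronicity, all at the transition state. As to the place on the path, the transition state is early in both members. Where the step ends, the reaction energy in electronic energy between the separate, relaxed molecules of the two sides at ωB97M-V/def2-TZVP//B3LYP-D3(BJ)/def2-SVP in the gas phase for the methyl member, -47.4 kcal/mol, and that for the fluoro member, -48.4 kcal/mol, are about the same. Finally, the barrier in electronic energy above the separated molecules at B3LYP-D3(BJ)/def2-SVP in the gas phase for the methyl member, 4.4 kcal/mol, is lower than that for the fluoro member, 6.7 kcal/mol.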